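`C[CH:3]=O.O=[C:8](O)[NH2:9]`

H3-C8 has to form, C3-N9 has to form, C3-H3 has to break and C8-N9 has to break, in this reaction: `C[CH:3]=O.O=[C:8](O)[NH2:9]>>C[C:3](=O)[NH2:9].O=[CH:8]O`. In this step, as in every member of its class, a carbon-hydrogen bond forms, a carbon-nitrogen bond forms, a carbon-hydrogen bond breaks and a carbon-nitrogen bond breaks; the members are steps that start from two molecules, all from a public data set and recomputed here. For the class it counts which bonds change and which of them share an atom, nothing else in the molecules; no member has more than 9 non-hydrogen atoms.

What are the two molecules that meet? The first, `C[CH:3]=O`, is acetaldehyde. Its carbonyl carbon C3 bears a methyl group, a doubly bonded oxygen and the hydrogen H3. The second, `[NH2:9][C:8](=O)O`, is carbamic acid. Its carbonyl carbon C8 bears a doubly bonded oxygen, a hydroxyl group and the amino nitrogen N9, which carries two hydrogens of its own.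

Which bonds are lost, and where? C3-H3 breaks at the aldehyde carbon, and C8-N9 breaks at the carbon of the acid. Each of the two carbonyl carbons gives up one of its groups to the other molecule.

What do the reacting atoms make where the two molecules meet? At the saddle point, C3, H3, C8 and N9 form a ring of four atoms.

What is new in the products? In `C[C:3]([NH2:9])=O`, which is acetamide, C3-N9 is the new bond, and C3 bears the amino nitrogen N9 in place of H3. In `O=[CH:8]O`, which is formic acid, H3-C8 is the new bond, and C8 bears the former H3 in place of N9.

The two barriers told here count from the separated molecules; in this class two molecules meet at the saddle point; all at B3LYP-D3(BJ)/def2-SVP, geometries and harmonic frequencies too, as ideal gases at 298.15 K and 1 atm each. The Gibbs free energy of activation is the electronic barrier plus the changes in zero-point energy and thermal enthalpy, plus the entropy term, which is minus the temperature times the change in entropy. For this step the calculation gives 56.4 kcal/mol in electronic energy and 69.3 kcal/mol in free energy: its correction is +12.9 kcal/mol. +14.0 kcal/mol is the entropy term by itself: where two molecules moved and turned freely, one unit does so at the saddle point, and the rest has become vibration. Counted over 60 of the class's steps, the correction has a median of +11.3 kcal/mol; the middle four fifths reach from +8.1 kcal/mol to +12.3 kcal/mol; the step told here lies over that range. To estimate a further step of this class, add 11.3 kcal/mol to its electronic barrier and expect to be within 3.2 kcal/mol, as for at least four in five counted steps. The rule's answer for this step is 67.7 kcal/mol, the calculated barrier 69.3 kcal/mol; they part by 1.6 kcal/mol: inside the margin; the margin is the greater distance from the median to an end of the range, so a step past the end nearer the median may still fall inside it.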